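`CO/[CH:2]=[CH:4]/[CH:3]=[CH:9]/C.N#C[C:7]#[CH:5]>>CO[C@@H:2]1[CH:4]=[CH:3][C@H:9](C)[CH:5]=[C:7]1C#N`

`C/[CH:9]=[CH:3]/[CH:4]=[CH:2]/CO.N#C[C:7]#[CH:5]>>C[C@@H:9]1[CH:3]=[CH:4][C@H:2](CO)[C:7](C#N)=[CH:5]1`

Taken from left to right as drawn, each of the two reactions is a Diels-Alder reaction with an alkyne as the dienophile.

Both reactions use the same alkyne, with a hydrogen on C5 and the cyano group on C7. In both, the other left-hand molecule is an open chain of four carbons, C2, C4, C3 and C9, with double bonds at C4-C2 and C9-C3 and a methyl group on C9. The right-hand side of each is one molecule, a six-membered carbon ring running C2, C4, C3, C9, C5, C7. Two new bonds form in both members, C9-C5 and C2-C7, and no bond is gone outright. C4-C2 and C9-C3 drop to single bonds, C3-C4 rises to a double bond, and C5-C7 drops from a triple to a double bond.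

The one change is the group on C2. The methoxy member has a methoxy group there: oxygen is bonded straight to C2. The hydroxymethyl member has a hydroxymethyl group there: C2 carries a methylene carbon, and the oxygen sits on that carbon. On both sides of both reactions the group stands on C2, an atom whose bonds change: on the left at the end of the chain, on the right on a ring carbon at one end of the new bond C2-C7.

Either member's reaction energy is a difference between the separate, relaxed molecules of the two sides: right-hand side less left-hand side; the four numbers rest on the structures optimised at B3LYP-D3(BJ)/def2-SVP, on which the harmonic frequencies are computed at the same level; the four reaction energies are computed at B3LYP-D3(BJ)/def2-SVP for the gas phase; lower means further towards the negative; at 1.0 kcal/mol or less apart, two reaction energies are too close to call; the conditions behind a free energy are an ideal gas at 1 atm for each molecule, and 298.15 K; both reactions join two molecules into one; the entropy lost with the free motion of two molecules enters only the free energy, with a plus sign.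

In electronic energy, -59.2 kcal/mol is computed as the reaction energy of the methoxy member, -66.0 kcal/mol as that of the hydroxymethyl member; the difference comes to 6.8 kcal/mol, and the lower value belongs to the hydroxymethyl member.

In free energy the reaction energy of the methoxy member is -42.6 kcal/mol and that of the hydroxymethyl member -47.8 kcal/mol, so that the hydroxymethyl member lies 5.2 kcal/mol lower.

Subtracting the methoxy member's reaction energy from the hydroxymethyl member's gives the energy of a formal exchange: the hydroxymethyl member's reaction forwards, the methoxy member's backwards.

The step from electronic energy to free energy changes the reaction energy of the methoxy member by +16.6 kcal/mol and that of the hydroxymethyl member by +18.2 kcal/mol: the difference goes from -6.8 kcal/mol to -5.2 kcal/mol, a change of 1.6 kcal/mol.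

From 157 reactions of this class 112 pairs were formed and counted: signs aside, the median is 16.8 kcal/mol for a reaction energy's shift and 0.4 kcal/mol for a difference's change, and 0.7 kcal/mol bounds the change in eight pairs out of ten; for the 92 pairs that can be ranked in electronic energy, the ranking in free energy is the same in 90, reversed in none and too close to call in 2; the pairs counted for the class include this pair.

Looking ahead to the next pair of this class, take the difference in free energy to be its value in electronic energy: within 0.7 kcal/mol of that value eight times out of ten; the lower member stays the lower in 90 of 92 pairs that can be ranked; for a single reaction energy the median shift is 16.8 kcal/mol: at least twice a difference's 0.4 kcal/mol; the accuracy of the harmonic treatment is not what these counts test.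

Held against that rule, this pair's difference changes by 1.6 kcal/mol, outside the rule's 0.7 kcal/mol; in electronic energy as in free energy, the lower reaction energy belongs to the hydroxymethyl member.

How often such an estimate holds was counted on some computed cases of the class; for further cases it may hold less often.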